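The forecaster thought first about which ends of the two molecules would meet. The drawing before it was `CCC(=O)[N-:9][N+:4](C)=[CH2:8].C[CH:5]=[CH2:6]>>CCC(=O)[N:9]1[N:4](C)[CH2:8][CH2:6][C@@H:5]1C`. The step drawn here, read from left to right, is a 1,3-dipolar cycloaddition of an azomethine imine to an alkene. Partner A is `[CH2:8]=[N+:4](C)[N-:9]C(=O)CC`, which bears N4, C8 and N9, and partner B is `[CH2:6]=[CH:5]C`, which bears C5 and C6.

In the drawing, C8 is a methylene carbon double-bonded to N4, N4 carries the formal positive charge and a methyl group, and N9 carries the formal negative charge and a propanoyl group. Partner B has a double bond between C5 and C6, with a methyl group on C5. Two bonds must form, C8-C6 and N9-C5. C8-N4 and C6-C5 are drawn double on the left and single on the right, and N4 and N9 stay bonded to each other. The product as drawn holds a five-membered ring.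

The forecaster reasoned that the methylene carbon C8 would be the electrophilic end of partner A because of the positive charge on N4. The forecaster reasoned that N9 would be the nucleophilic end and that the neighbouring carbonyl would damp it. It reasoned that the methyl group on C5 would raise the electron density at C6 a little. The forecaster expected the C8-C6 contact to be the more advanced one because that pairing would join the most electrophilic and most nucleophilic ends. The N9-C5 contact should trail because the carbonyl would hold back N9 and the methyl group on C5 would stretch that distance. The forecaster judged that the transition state would be early because both contacts would still be long. The forecaster reasoned that the unactivated partner B and the acylated partner A should fix the height of the barrier.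

What does the saddle point look like once it has been located? It has the exo shape and carries a single imaginary frequency of 322i cm-1, and the path runs in one stage. How long are the two forming contacts there? The optimised structure has C8-C6 at 2.19 Å at the transition state. The forecast of 2.22 Å for C8-C6 is 0.03 Å longer than the calculated value and counts as a hit. For the other new bond, the saddle point has N9-C5 at 2.37 Å. The forecast of 2.45 Å for N9-C5 is 0.08 Å longer than the calculated value and counts as a hit. Both contacts end as bonds, with C8-C6 at 1.54 Å at the product end of the path and N9-C5 at 1.48 Å.

The motion across the saddle point is the next thing to read. C8-C6 makes up 79% of the stretching of the two forming bonds in the imaginary mode, and N9-C5 makes up 21% of the stretching of the two forming bonds in the imaginary mode.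

How far have the bonds come in electronic terms? The charges are IAO charges and the bond orders are of Wiberg's kind, in the IAO basis, at B3LYP-D3(BJ)/def2-SVP. The computed structure has a C8-C6 bond order of 0.36 at the transition state and an N9-C5 bond order of 0.24. The two bonds drawn double in the reactants stand at a C8-N4 bond order of 1.41 and a C6-C5 bond order of 1.58. C8-C6 has covered 36% of the way to its product bond order, and N9-C5 has covered 25% of the way to its product bond order. The two forming bonds have made 31% of their change in bond order on average, with a synchronicity of 0.82 at the transition state. The blind forecast that the transition state would be early holds: the transition state is early.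

What passes between the two molecules on the way to this point? Across the contact, partner B has given up 0.03 e of charge at the transition state, and partner A has taken up 0.03 e of charge at the transition state. The frontier orbitals of the separate partners belong beside this. Partner A has the HOMO of partner A at -6.0 eV at B3LYP-D3(BJ)/def2-SVP and the LUMO of partner A at -1.7 eV at B3LYP-D3(BJ)/def2-SVP. Partner B has the HOMO of partner B at -7.0 eV at B3LYP-D3(BJ)/def2-SVP and the LUMO of partner B at 0.4 eV at B3LYP-D3(BJ)/def2-SVP. The gap from the HOMO of partner B to the LUMO of partner A at B3LYP-D3(BJ)/def2-SVP, 5.3 eV, is smaller than the gap from the HOMO of partner A to the LUMO of partner B at B3LYP-D3(BJ)/def2-SVP, 6.5 eV.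

Energies are the remaining question. Energies are given in electronic energy at ωB97M-V/def2-TZVP//B3LYP-D3(BJ)/def2-SVP in the gas phase and a barrier is counted from the separated molecules, unless something else is named. Each partner pays a price for reaching the geometry of the saddle point. Partner A carries an electronic distortion energy of partner A of 13.9 kcal/mol at B3LYP-D3(BJ)/def2-SVP in the gas phase. Partner B carries an electronic distortion energy of partner B of 6.1 kcal/mol at B3LYP-D3(BJ)/def2-SVP in the gas phase. Against these stands an electronic interaction energy of -14.4 kcal/mol between the two distorted partners at the transition state at B3LYP-D3(BJ)/def2-SVP in the gas phase. Over the whole step, the calculation arrives at a reaction energy of -48.9 kcal/mol in electronic energy between the separate, relaxed molecules of the two sides at ωB97M-V/def2-TZVP//B3LYP-D3(BJ)/def2-SVP in the gas phase.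

That leaves the height of the climb itself. Keeping the structures of the saddle point and of the minima on both sides as B3LYP-D3(BJ)/def2-SVP gave them, the barrier in electronic energy above the separated molecules in the gas phase is 5.5 kcal/mol at B3LYP-D3(BJ)/def2-SVP, 7.4 kcal/mol at PBE0-D3(BJ)/def2-TZVP, 8.0 kcal/mol at ωB97X-D/def2-SVP, 11.1 kcal/mol at ωB97X-D/def2-TZVP and 10.8 kcal/mol at ωB97M-V/def2-TZVP. The blind forecast of 15.0 kcal/mol for the barrier in electronic energy above the separated molecules at ωB97M-V/def2-TZVP//B3LYP-D3(BJ)/def2-SVP in the gas phase lies 4.2 kcal/mol over the calculated value.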